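Notes to self, from the reactant end of the path, with every bond still as drawn. The whole step: `N#C[C:2]1=[C:10](C#N)[C@@H:11]2[CH2:6][CH2:4][C@H:1]1[CH:5]=[C:9]2OC(F)(F)F>>N#C[c:2]1[c:10](C#N)[cH:11][c:9](OC(F)(F)F)[cH:5][cH:1]1.[CH2:6]=[CH2:4]`. Without labels, the reactant is `N#CC1=C(C#N)[C@@H]2C=C(OC(F)(F)F)[C@H]1CC2`, and the products are `N#Cc1ccc(OC(F)(F)F)cc1C#N` and `C=C`. As drawn, from left to right, this step is a retro-Diels-Alder loss of an alkene from a bicyclooctadiene to an arene.

Reactant, piece by piece. There are two bridgehead carbons, C1 and C11, each with one hydrogen, and three links run between them. One link is C2 and C10, joined by a double bond, with a cyano group on each carbon. Another is C5 and C9, also joined by a double bond: C5 carries a hydrogen, and C9 carries the trifluoromethoxy group through its oxygen. The third is the pair of methylene carbons C4 and C6, joined by a single bond, with C4 on C1 and C6 on C11. Any two links plus the bridgeheads make a six-membered ring, so the skeleton holds three such rings.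

Now the surroundings of the reacting atoms. C11 stands between C10 and C9, so it has a cyano-bearing carbon on one side and the carbon with the trifluoromethoxy group on the other. C1 stands between C2 and C5, so it has a cyano-bearing carbon on one side and a carbon with a plain hydrogen on the other. The two bridgeheads therefore differ in one neighbour, C9 against C5. The methylene carbons bear hydrogens and nothing else.

What changes: two bonds break, C11-C6 and C1-C4. Every other change runs between atoms that are already bonded, so no atom takes on a new partner. C4-C6 rises to a double bond, and that pair of carbons leaves as ethene. In the six carbons left behind, C11-C10, C11-C9, C2-C1 and C1-C5 each gain double-bond character, while C10-C2 and C5-C9, the two drawn double bonds, become ring bonds of the arene. The bonds from C2 and C10 to their cyano groups and from C9 to its oxygen stay as they are. In the arene the two cyano groups stand on neighbouring ring carbons, C2 and C10, and the trifluoromethoxy group on C9, para to C2 and meta to C10.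

How far a bond has come means the share that it has made of its change in Wiberg bond order between the path's two ends; energies are electronic, at B3LYP-D3(BJ)/def2-SVP, in the gas phase, counted from the minimum at the reactant end of the path. 30.6 kcal/mol up to the saddle point, -0.3 kcal/mol from end to end of the path. The saddle point has C11-C6 at 2.11 Å (bond order 0.46) and C1-C4 at 2.12 Å (bond order 0.46). On the mean the two breaking bonds have come 52% of their way at the saddle point; the 108 steps of its class computed alike show a median of 51%, eight of ten between 49% and 52%: this step lies at the upper edge of that span, within a point of its end. Halved at the median of their reaction energies, -5.2 kcal/mol, these steps show a median of 50% at the saddle points of the more downhill half and of 52% in the other half: in this class the bonds have come less far at the saddle points of the more downhill steps; this step is of the less downhill half. Beside two other classes computed alike, from the most downhill on, each with its median reaction energy and the median of how far the bonds have come at its saddle points: a gas-phase shift of a hydrogen from oxygen to silicon within the Lewis adduct of a silylene with a single water or alcohol molecule, the second half of the insertion into the O-H bond, 39 steps: -55.9 kcal/mol, 60%; a [2+2] cycloaddition of a ketene with an alkene to a cyclobutanone, 53 steps: -28.4 kcal/mol, 41%; this step's class, 108 steps: -5.2 kcal/mol, 51%. In this step's class the bonds have come within 2 points of the class's median in eight of ten or more of the steps: so much to allow for on a next step of the class; less far the more downhill that next step is. With the geometries unchanged, a better level, ωB97M-V/def2-TZVP, gives this step a barrier of 37.2 kcal/mol and a reaction energy of +4.0 kcal/mol. In electronic energy the step is therefore uphill, not downhill. At ωB97M-V/def2-TZVP the median reaction energy for this step's class would be about 0 kcal/mol in place of -5.2 kcal/mol.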